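Question: which bonds change in the step `C[CH2:6][C@@H:2](N)[CH:4]=O>>C/[CH:6]=[CH:2]/N.O=[CH2:4]`, how far is its barrier corrected, and what margin belongs on a further step of its class? The reactant `C[CH2:6][C@@H:2](N)[CH:4]=O` is an aldehyde on a chain of four carbons: next to the aldehyde carbon C4 stands C2, a stereocentre that carries an amino group and one hydrogen, and next to C2 stands C6, a methylene carbon that carries the terminal methyl group and H6. A class here gathers steps in which the same bonds change; in this step a carbon-hydrogen bond forms, a carbon-carbon bond breaks, a carbon-hydrogen bond breaks and a carbon-carbon single bond becomes a double bond; its fellow members are steps that start from one molecule, from two public data sets, recomputed here. The sorting looks at the changing bonds and at which of them share an atom, at nothing beyond in the molecule; the members hold up to 10 non-hydrogen atoms. The reacting atoms are C2, C4, C6 and H6. H6 is bound to C6 in the reactant and to C4 among the products: C6-H6 breaks and C4-H6 forms. C2-C4 breaks, which parts the aldehyde carbon, with its oxygen and its own hydrogen, from the chain, and one molecule becomes two. C2-C6 rises to a double bond. At the saddle point the four reacting atoms form a ring of four atoms. New in `C/[CH:6]=[CH:2]/N` is the double bond, drawn trans, with the amino group and one hydrogen on C2 and the methyl group and one hydrogen on C6; C2 is no longer a stereocentre. New in `[CH2:4]=O`, formaldehyde, is the second hydrogen on C4. In this class one molecule passes through the saddle point; level, geometries and harmonic frequencies: B3LYP-D3(BJ)/def2-SVP, gas phase; both barriers count from the minimum at the reactant end of the path. No vibration is ever at rest; what all of them keep at absolute zero is the zero-point energy, and its change enters the barrier. For this step the calculation gives 70.4 kcal/mol in electronic energy and 67.2 kcal/mol with zero-point energy: its correction is -3.2 kcal/mol. The class is counted over 270 steps: their median correction is -3.7 kcal/mol, and four in five of them fall between -5.7 kcal/mol and -2.9 kcal/mol; the step told here lies inside that range. For a further step of the class: its electronic barrier less 3.7 kcal/mol, margin 2.0 kcal/mol: enough in at least four of five counted steps. Applied here the rule yields 66.7 kcal/mol, the calculation 67.2 kcal/mol; that leaves 0.5 kcal/mol, which is inside the margin.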